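The forecaster reasoned from `C(c1n(C)c2c(n1)cc[c:7](c2)[Cl:4])(C)=O.c1c[c:2](ccc1)[O-:9]>>c12cc[c:7](cc1n(c(n2)C(=O)C)C)[O:9][c:2]1ccccc1.[Cl-:4]` that everything would depend on how well the fused ring could take up negative charge, with no nitro group on the benzo ring to help. What happens here is an attack by an anion on an aromatic carbon that bears a halogen. As drawn, the substrate has a benzene ring fused to a five-membered ring with two nitrogens, an acetyl group on the carbon between those nitrogens and a methyl group on one of them. Cl4 stands on C7, and O9 of the phenoxide carries the negative charge. C7-O9 forms and C7-Cl4 breaks, leaving chloride.

The forecaster reasoned that charge pushed into the ring would land on the ring-fusion carbon para to C7. It reasoned that the charge could then reach the acetyl group through the imine-type nitrogen. The forecaster thought this help real but indirect, and it judged the help weaker than a para nitro group would give. The forecaster judged phenoxide a rather weak nucleophile and chloride a good leaving group. The forecaster pictured a single transition state with both bonds clearly changed. C7-Cl4 should be clearly stretched beyond its length in the reactant. C7-O9 should be partly formed, and it should stay clearly longer than in the product. The forecaster argued that disturbing the ring would cost energy, with only moderate help in return. It reasoned that joining two species into one would add a further cost in free energy. From these two costs the forecaster inferred a firm figure for the barrier.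

Now the calculation. The energies and coordinates are those of the neural network potential OrbMol v2. Throughout, energies are gas-phase free energy (low modes treated after Grimme, at 298 K and 1 atm), counted from the separate molecules, if nothing else is said. Further, bond orders (Wiberg) and charges are from GFN2-xTB.

For the attack of O9 on C7 the computation shows a barrier of 16.8 kcal/mol. The blind forecast of 23.0 kcal/mol for the barrier was 6.2 kcal/mol too high. The step also carries a -13.7 kcal/mol reaction energy, between the separated, relaxed molecules of the two sides. One starting conformer underlies the barrier.

The bonding around O9 and C7 shows C7-O9 with a bond order of 0.56 in the transition state, C7-Cl4 with a bond order of 0.87 and C2-O9 with a bond order of 1.14.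

For the bond that breaks, the optimised structures show a C7-Cl4 length of 1.75 Å at the path's start and C7-Cl4 at 1.81 Å at the saddle point. The forecast of 2.00 Å for C7-Cl4 lay 0.19 Å too long. For the new bond the computation finds a C7-O9 separation of 1.37 Å in the path's last minimum, against C7-O9 at 1.71 Å in the transition state. The forecast of 1.85 Å for C7-O9 was 0.14 Å too long. The potential imitates ωB97M-V in def2-TZVPD. The energy of the saddle point was lowered by three tenths of a kcal/mol, to agree with DFT on steps of this kind.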